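Student: What happens to the hydrogens on the two nitrogens in this step?

Tutor: At the transition state, which atoms hold those two hydrogens? Let us read the drawing before any number: `Clc1ccc2c(c(C(/C=C(/[C@:1]([NH2+:5]CCC)(OC)[O-:7])O)=O)cn2Cc2ccc(C(F)(F)F)cc2)c1.[nH:4]1cccc[c:2]1=[O:3]>>[OH:7][C@:1](/C(O)=C/C(=O)c1cn(c2c1cc(cc2)Cl)Cc1ccc(cc1)C(F)(F)F)(OC)[NH:5]CCC.[OH:3][c:2]1cccc[n:4]1`

As drawn, the step is a proton relay by way of 2-pyridone which converts a zwitterionic tetrahedral adduct into the neutral form.

On the left, C1 carries a methoxy group, O7 with a formal negative charge, and N5 with a formal positive charge. N5 also bears a propyl group and H5. The pyridone has H4 on N4, and its C2 carries O3. On the right, the former H4 sits on O7 and the former H5 sits on O3. Two bonds form, O7-H4 and H5-O3, and two break, N5-H5 and N4-H4. Each oxygen gains one hydrogen, and each nitrogen gives one up.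

What do these bonds measure on the two sides? The bonds that break show N5-H5 measuring 1.04 Å at the path's start and an N4-H4 distance of 1.05 Å in the path's first minimum. The bonds that form show O7-H4 of length 0.98 Å in the path's last minimum and an H5-O3 distance of 1.00 Å in the path's last minimum.

Now set the transition state beside those two pictures. Around H4, the optimised structure has N4-H4 measuring 1.31 Å in the transition structure and an O7-H4 distance of 1.18 Å at the saddle point. Around H5, it has N5-H5 at 1.09 Å in the transition structure and an H5-O3 distance of 1.52 Å in the transition structure.

How much bonding does each hydrogen share with its two neighbours? For this question, GFN2-xTB gave the Wiberg bond orders. Around H4, the calculation gives N4-H4 with a bond order of 0.40 in the transition state and O7-H4 with a bond order of 0.46. Around H5, the values are N5-H5 with a bond order of 0.72 and H5-O3 with a bond order of 0.17.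

What about the bonds next to the reacting hydrogens? C1 holds both O7 and N5, and its two bonds there appear as C1-O7 with a bond order of 1.13 and C1-N5 with a bond order of 0.79. The bond between C2 and O3 is drawn double on the left and single on the right. In the pyridone part of the saddle point, we find O3-C2 with a bond order of 1.42.

How high is the step, and where does it finish?

The origin of the energies and structures is OrbMol v2 (a neural network potential).

Throughout, barriers start from the path's first minimum, as gas-phase free energy (Grimme's treatment of low modes, 298 K, 1 atm), unless noted; in that minimum the molecules lie together as one complex. For this step the calculation shows a barrier of 1.4 kcal/mol. The two products come with a reaction energy that comes to -4.4 kcal/mol from start to end of the path, the products staying together as one complex. The path began from a single starting conformer. The potential imitates ωB97M-V with def2-TZVPD. A shift fitted to DFT on similar steps lowered the energy of the saddle point by three tenths of a kcal/mol.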